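The reactant `[H]/N=C/[C:8](=[O+]/[NH-:1])[CH2:4][CH3:5]` carries three groups on the carbon C8: an imine carbon, an ethyl group made of the methylene C4 and the methyl C5, and an oxygen drawn with a formal positive charge and a double bond to C8. That oxygen is bonded in turn to N1, which bears one hydrogen and a formal negative charge. The product `[H]/N=C/[C:8](O[NH:1][CH3:5])=[CH2:4]` is drawn without formal charges. In it the oxygen has single bonds to C8 and to N1, N1 holds the methyl group, and C4 is a terminal methylene carbon. Setting the two drawings side by side gives the list of changes. C5-C4 breaks. C5-N1 forms. C8-C4 rises to a double bond. The atoms C5, C4, C8, the oxygen and N1 make up a ring of five atoms at the transition state, with the methyl carbon placed between its two partners.

From the structures alone, the forecaster reasoned that the negatively charged nitrogen would act as a good internal nucleophile toward the methyl carbon. It reasoned that the positively charged oxygen would serve as an electron sink, so that the carbon-carbon bond to the methyl group should give up its electrons readily toward C8. Both features were expected to ease the methyl transfer. Against this, the forecaster argued that the ring would force the nitrogen to approach the methyl carbon from the same side as the departing carbon, and that cleaving a bond at a saturated carbon should be costly. The barrier was expected to reflect both sides of this balance. For the geometry, the forecaster thought that a charge-separated reactant giving a neutral product should release much energy, so that the methyl carbon would remain fairly close to C4 at the transition state. It also judged the breaking bond to be the weaker and, mistakenly, the more polarised of the two (the carbon-nitrogen bond is the more polar one), so that the cleavage should be somewhat further along than the bond formation.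

What do the two distances look like at the saddle point? The calculation gives lengths of 2.21 Å for C5-C4 and 2.25 Å for C5-N1 at the transition state. On the breaking bond: the forecast of 2.05 Å for C5-C4 is 0.16 Å shorter than the calculated value. On the forming bond: the forecast of 2.15 Å for C5-N1 is 0.10 Å shorter than the calculated value and counts as a hit.

Distances say how the methyl carbon is placed, and bond orders say how much bonding each contact carries. For what follows, bond orders are Wiberg bond orders in the IAO basis and charges are IAO charges, at B3LYP-D3(BJ)/def2-SVP on the data set's geometries. The calculation gives C5-C4 with a bond order of 0.46 at the transition state and C5-N1 with a bond order of 0.49. The neighbouring bond of the ring appears as C8-C4 with a bond order of 1.45. Expressed as shares of the change between reactant and product, C5-C4 has made 55% of its change in bond order, and C5-N1 has made 47% of its change in bond order. On the comparison of the two: the blind forecast that C5-C4 would be further along than C5-N1 at the transition state has the numbers leaning in its favour: they put C5-C4 ahead, though not by enough on every measure for a firm call. On the average of both, on average the two forming and breaking bonds stand at 51% of their change in bond order at the transition state. As to where this places the transition state between the two sides, the saddle point is central. How is the charge spread over the three reacting atoms there? The calculation gives a charge of -0.31 e on N1 at the transition state, a charge of -0.39 e on C5 and a charge of -0.30 e on C4.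

There remains the question of how high the saddle point lies, and for that a convention is needed: unless something else is named, an energy here is an electronic energy at B3LYP-D3/TZVP in the gas phase, and a barrier is counted from the reactant as the data set optimised it on its own. Bond orders and charges are ours, at B3LYP-D3(BJ)/def2-SVP on the geometries of the RGD1 data set; the energies are that set's own, at B3LYP-D3/TZVP; the set assigned the saddle point to this reaction with a trained classifier, and it reports no path followed from it at a DFT level. The data set lists this step in the opposite direction: the side told here as the reactant is the one that it lists as the product, and the barrier told here is counted from the data set's own energies of the saddle point and of that side. The calculation gives a 55.2 kcal/mol barrier in electronic energy at B3LYP-D3/TZVP in the gas phase (above the reactant as the data set optimised it on its own). On the height of the barrier: the blind forecast of 33.0 kcal/mol for the barrier in electronic energy at B3LYP-D3/TZVP in the gas phase (above the reactant as the data set optimised it on its own) lies 22.2 kcal/mol under the calculated value. How do the two sides compare? The calculation gives a -21.1 kcal/mol reaction energy in electronic energy at B3LYP-D3/TZVP in the gas phase (between the molecules of the two sides, each as the data set optimised it on its own). For the back reaction, in which the methyl group is returned from N1 to C4, the calculation gives a reverse barrier of 76.3 kcal/mol in electronic energy at B3LYP-D3/TZVP in the gas phase (above the product as the data set optimised it on its own).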